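Let us put the step on the board and read it from the left: `CO[C:7]([O:5][CH2:2][C:8](Oc1ccccc1)=[CH2:9])=[CH2:1]>>CO[C:7](=[O:5])[CH2:1][CH2:9][C:8](Oc1ccccc1)=[CH2:2]`.

As drawn, from left to right, this step is a Claisen-type [3,3]-sigmatropic rearrangement of an allyl vinyl or allyl aryl ether, sulfide or amine.

The forecaster pictured one concerted shift on seeing these structures. Before we follow that thought, let us walk along the chain as drawn. C1 is double-bonded to C7. C7 carries the methoxy group and is also joined to O5. O5 is joined to C2, C2 to C8, and C8 carries the phenoxy group and is double-bonded to C9. Now the changes. O5-C2 breaks and C1-C9 forms. C7-O5 rises to a double bond and C2-C8 rises to a double bond. C1-C7 drops to a single bond and C8-C9 drops to a single bond. On the right-hand side, then, C7 sits in the ester group, and C8 still carries the phenoxy group, now with a double bond to C2.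

What did the forecaster make of the two substituents? It reasoned that the lone pair of the methoxy group would support the carbonyl character growing at C7 as O5-C2 loosens. That support should bring the barrier down considerably from that of a plain allyl vinyl ether. The forecaster thought that the phenoxy oxygen on C8 would also help, by easing the partial positive or allyl-radical-like character across C2, C8 and C9, but this is probably mistaken, since that character lies mainly on the end carbons, C2 and C9, rather than on C8. On that premise it expected a small further lowering from the phenoxy oxygen. The forecaster concluded that the barrier should be fairly low for a pericyclic process. For the geometry, it expected a long forming C1-C9 distance. O5-C2 should be stretched, and it should still be clearly shorter than the forming bond. The forecaster reasoned that bond breaking would lead, and that the transition state would therefore lie on the early side of the path, with the ester carbonyl only partly developed.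

Now we turn to the calculation, and one convention goes on the board before any energy: what follows is electronic energy at ωB97M-V/def2-TZVP on geometries from B3LYP-D3(BJ)/def2-SVP in the gas phase, with each barrier counted from the reactant at its lowest located minimum, wherever nothing else is named.

Does the surrounding medium matter for this step? The barrier, counted from the reactant at its lowest located minimum, moves by 0.1 kcal/mol on the way from the gas phase into the SMD (solvation model based on density) continuum model of acetonitrile, at B3LYP-D3(BJ)/def2-SVP, in electronic energy: the two values count as about the same. At the other end of the polarity scale, the barrier, counted from the reactant at its lowest located minimum, moves by 0.1 kcal/mol on the way from the gas phase into the SMD (solvation model based on density) continuum model of toluene, at B3LYP-D3(BJ)/def2-SVP, in electronic energy: the two values count as about the same.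

Next, the height of the climb, across the methods we have to hand. One set of structures, the saddle point and the minima on both sides as optimised at B3LYP-D3(BJ)/def2-SVP, gives a barrier in electronic energy above the reactant at its lowest located minimum in the gas phase of 22.6 kcal/mol at B3LYP-D3(BJ)/def2-SVP, 20.6 kcal/mol at B3LYP-D3(BJ)/6-31G(d), 28.3 kcal/mol at M06-2X/6-311+G(d,p), 29.5 kcal/mol at M06-2X/def2-TZVP and 28.2 kcal/mol at ωB97M-V/def2-TZVP. The blind forecast of 21.0 kcal/mol for the barrier in electronic energy above the reactant at its lowest located minimum at ωB97M-V/def2-TZVP//B3LYP-D3(BJ)/def2-SVP in the gas phase was 7.2 kcal/mol too low.

Let us also note where the whole step lands, with a -39.2 kcal/mol reaction energy between the reactant and the product, each at its lowest located minimum, in electronic energy at ωB97M-V/def2-TZVP//B3LYP-D3(BJ)/def2-SVP in the gas phase.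

What does the path look like between those two ends? The path has a single stage. At the saddle point we can draw the ring: C1, C7, O5, C2, C8 and C9 form a ring of six atoms in a chair.

Let us take the forming bond next. The optimised product has a C1-C9 distance of 1.54 Å at the product end of the path, and the saddle point has a C1-C9 distance of 2.52 Å at the transition state. The forecast of 2.40 Å for C1-C9 was 0.12 Å too short, which counts as a hit.

Then the bond that breaks. We begin in the reactant with an O5-C2 distance of 1.44 Å at the reactant end of the path, and at the saddle point we meet an O5-C2 distance of 1.86 Å at the transition state. The forecast of 1.95 Å for O5-C2 was 0.09 Å too long, which counts as a hit.

Distances alone leave us short of a measure of progress, so we add a second convention: bond orders are Wiberg bond orders in the IAO basis and charges are IAO charges, at B3LYP-D3(BJ)/def2-SVP.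

At the saddle point the calculation has a C1-C9 bond order of 0.23 at the transition state and an O5-C2 bond order of 0.49. Around the ring we write in a C7-O5 bond order of 1.29 and a C2-C8 bond order of 1.27. The remaining pair in the ring comes in at a C1-C7 bond order of 1.52 and a C8-C9 bond order of 1.56.

How far has each drawn change come? C1-C9 has made 23% of its change in bond order. For the bond that breaks, O5-C2 has made 46% of its change in bond order. Along the path C1-C9 lags behind O5-C2. On average the two forming and breaking bonds stand at 35% of their change in bond order at the transition state.

Where on the path does that place the saddle point? The blind forecast that the transition state would be early holds: the saddle point is early.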